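The forecaster could see the structures as drawn and the list of bonds that change; it saw no energy, no length and no bond order from the calculation. The step as drawn reads `Cc1cc(/C=C2/CCC[N@H+:2]([C@:3](C)(Oc3ccccc3)[O-:10])C2)on1.c1c[nH:7][c:6](cc1)=[O:1]>>C(=C1/C[N:2]([C@@:3]([OH:10])(Oc2ccccc2)C)CCC1)/c1onc(c1)C.c1[c:6]([n:7]ccc1)[OH:1]`.

The drawing shows a proton relay via 2-pyridone that turns a zwitterionic tetrahedral adduct into the neutral one.

What do the structures show? In the substrate, N2 carries H2 and a formal positive charge. C3 is bonded to N2, O10, a methyl group and a phenoxy group, and O10 carries a formal negative charge. In the pyridone, H7 is bonded to the ring nitrogen N7, and O1 is doubly bonded to C6. In the products, the former H7 is bonded to O10 and the former H2 to O1, and both formal charges are gone. Two bonds form, O10-H7 and H2-O1, and two break, N2-H2 and N7-H7.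

What should the two protons do at the saddle point? The forecaster reasoned that the alkoxide oxygen O10 would supply the strongest driving force. It expected H7 to lead, with N7-H7 clearly stretched. The forecaster judged that the ammonium proton H2 was acidic. It also judged that O1 would become a good acceptor only once the ring had begun to take on pyridonate character. H2 should therefore lag, with N2-H2 only modestly elongated.

And the height of the barrier? The forecaster judged the charge-separated adduct to be very high in energy in the gas phase. It reasoned that the barrier would be essentially the cost of compressing the weak contacts between the partners and shifting the first proton.

What do the energies come to?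

OrbMol v2 (a neural network potential) supplied the energies and coordinates.

Barriers start from the minimum on the reactant side, as gas-phase electronic energy; in that minimum the molecules form a single complex.

Across the step, the computation finds a reaction energy that comes to -3.3 kcal/mol from one end of the path to the other, the products lying together as one complex. The climb comes out as a barrier of 4.1 kcal/mol; the blind forecast of 3.0 kcal/mol for the barrier ended up 1.1 kcal/mol too low. One arrangement and conformer of the partners was followed, and a lower one is not ruled out.

What does the transition state look like at the two oxygens? Wiberg bond orders were taken from GFN2-xTB. H2-O1 in the transition structure, 1.46 Å, is longer than O10-H7, 1.16 Å. Against that stand O10-H7 at 0.99 Å at the end of the path and H2-O1 at 0.99 Å at the product end of the path. The computed saddle point has an O10-H7 bond order of 0.51 in the transition state and an H2-O1 bond order of 0.21. Beside them it shows a C3-O10 bond order of 1.13, an N2-C3 bond order of 0.80 and an O1-C6 bond order of 1.37.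

How far has the proton on N2 moved? The saddle point carries an N2-H2 bond order of 0.68. The computed geometries set N2-H2 at 1.04 Å in the path's first minimum beside N2-H2 at 1.11 Å in the transition state.

The forecast of 1.12 Å for N2-H2 ended up 0.01 Å too long.

That leaves the proton on N7. Here the saddle point carries an N7-H7 bond order of 0.36. For this bond the calculation pairs N7-H7 at 1.05 Å in the path's first minimum with an N7-H7 distance of 1.34 Å in the transition structure.

The forecast of 1.30 Å for N7-H7 was 0.04 Å too short. The potential imitates ωB97M-V with def2-TZVPD. To agree with DFT on like steps, the energy of the saddle point was lowered by three tenths of a kcal/mol. Zero-point energy is not part of the electronic energies, and a hydrogen moves in this step.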